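Good morning, everyone. Start at the reactant end of the path, with every bond where the drawing puts it: `CO[C:7]1=[N:2][C@H:6](c2cccc(C(F)(F)F)c2)[CH2:3]1>>CO[C:7](/[N:2]=[CH:6]/c1cccc(C(F)(F)F)c1)=[CH2:3]`.

The molecule on the left holds a four-membered ring. Walk round it with me: C7, N2, C6, C3 and back to C7. C7 carries the methoxy group and a double bond to N2. C6 carries one hydrogen and the aryl ring with its trifluoromethyl group, and it is the stereocentre of the molecule. C3 is a methylene group between C6 and C7. Now look at the molecule on the right. The ring is gone, and you read an open chain: C3, C7, N2, C6 and then the aryl ring. The methoxy group has stayed on C7, and the aryl ring has stayed on C6.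

As drawn, from left to right, this step is a four-electron ring opening of a 1-azetine.

Now compare your two drawings bond by bond. C3-C6 breaks. C3-C7 rises to a double bond. N2-C6 rises to a double bond. C7-N2 drops to a single bond. Look at where these bonds sit in the ring. Across the ring from C3-C6 stands C7-N2, and the other two ring bonds are the pair that rise to double bonds.

Two conventions for your notes, and then we walk the path. Bond orders are Wiberg bond orders in the IAO basis. What follows is electronic energy at B3LYP-D3(BJ)/def2-SVP in the gas phase wherever nothing else is named, with each barrier counted from the minimum at the reactant end of the path.

Where does the transition state lie? The transition state lies at 41% of the stretch of the path in which the bonds change. Judged by how far the bond changes have come, the transition state is central.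

Turn to C3-C6, the bond that breaks, at that saddle point. 41% into the stretch of the path in which the bonds change, the electronic energy at B3LYP-D3(BJ)/def2-SVP in the gas phase stands at 29.1 kcal/mol above the minimum at the reactant end of the path; C3-C6 is 2.16 Å long (bond order 0.53).

How high is the barrier of this step? The calculation gives a 29.1 kcal/mol barrier in electronic energy above the minimum at the reactant end of the path at B3LYP-D3(BJ)/def2-SVP in the gas phase, and beside it stands a 34.3 kcal/mol barrier in electronic energy above the minimum at the reactant end of the path at ωB97M-V/def2-TZVP//B3LYP-D3(BJ)/def2-SVP in the gas phase.

Keep the drawings in view: C3 stays bonded to C7, and C6 stays bonded to N2, on both sides of the arrow.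

Then look at C3-C6 again. 76% into the stretch of the path in which the bonds change, the electronic energy at B3LYP-D3(BJ)/def2-SVP in the gas phase stands at 18.5 kcal/mol above the minimum at the reactant end of the path; C3-C6 is 2.47 Å long (bond order 0.18).

The point at 76% of that stretch is not the path's end: its energy stands 19.5 kcal/mol above the minimum at the product end of the path. The step as a whole has a reaction energy in electronic energy between the minima at the two ends of the path at B3LYP-D3(BJ)/def2-SVP in the gas phase that comes to -1.0 kcal/mol. B3LYP-D3(BJ)/def2-SVP puts this step's reaction energy too low: on the same geometries ωB97M-V/def2-TZVP gives +5.6 kcal/mol. In electronic energy the path therefore ends above its start, not below. A path's ends need not be the lowest conformers: between the lowest located minima of the two sides, ωB97M-V/def2-TZVP gives an electronic reaction energy of +1.6 kcal/mol.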